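How do I read this step from its structures, atom by atom?

Begin with the groups at the reacting atoms in the step as drawn: `COC(=O)[C:7]1=[CH:8][C@@H:1]2[C@@H](c3ccco3)C[C@H:4]1[O:3][C:2]2=O>>COC(=O)[C:7]1=[CH:4]C[C@H](c2ccco2)[CH:1]=[CH:8]1.O=[C:2]=[O:3]`.

The step drawn here, read from left to right, is a retro-Diels-Alder loss of carbon dioxide from the bicyclic adduct of a 2-pyrone and an alkene.

Among the reacting carbons of the ring, C7 carries the methyl ester group, while C1, C4 and C8 each bear one hydrogen. C7 is doubly bonded to C8 and singly bonded to C4. Next to C1 stands a carbon bearing a furan ring, and next to C4 stands a methylene carbon. Neither of these two neighbours is a reacting atom, and they are bonded to each other.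

The left side is one molecule, `COC(=O)[C:7]1=[CH:8][C@H:1]2[C:2](=O)[O:3][C@@H:4]1C[C@@H]2c1ccco1`. C1 and C4 are its two bridgeheads, and three bridges of two atoms each run between them. One bridge is C8 and C7. Another is the furan-bearing carbon and the methylene carbon. The third is C2 and O3: C2 is bonded to C1 and carries a carbonyl oxygen, and O3 is bonded to C4.

The right side has two molecules. One is carbon dioxide, `O=[C:2]=[O:3]`, built from C2, O3 and the carbonyl oxygen. The other, `COC(=O)C1=CC[C@H](c2ccco2)C=C1`, is a ring of six carbons.

Two bonds are gone on the product side: C1-C2 and C4-O3. No new bond joins atoms that were apart in the reactant. C1-C8 rises to a double bond, and C7-C4 rises to a double bond. C8-C7 drops to a single bond. O3-C2 rises to a double bond.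

The energies are electronic, in the gas phase; by reaction energy is meant the difference between the separate, relaxed molecules of the two sides; the two levels differ in how the energy is computed, not in the structures: the geometries are those of B3LYP-D3(BJ)/def2-SVP.

At M06-2X/def2-TZVP this step's reaction energy is -4.5 kcal/mol; at ωB97M-V/def2-TZVP it is -2.7 kcal/mol; that is a shift of +1.8 kcal/mol.

For this class (384 counted steps), the shift has its median at +1.8 kcal/mol; +1.4 kcal/mol to +2.4 kcal/mol holds eight of ten; this step is among those counted and lies inside that span.

With a further step of this class in hand, add 1.8 kcal/mol to the value at M06-2X/def2-TZVP, and the result estimates that step's reaction energy at ωB97M-V/def2-TZVP; 0.6 kcal/mol is the margin (how far that span reaches from its median); that margin is on the change of level alone.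

On this step -4.5 kcal/mol plus 1.8 kcal/mol gives -2.7 kcal/mol, which is the value computed at ωB97M-V/def2-TZVP to the tenth.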